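How far does the barrier of this step shift between two kinds of calculation, and what should I allow for on the next step of its kind?

Start from the drawing: `C/[C:9](N)=[N:8]\[CH:3]1C[CH:7]1C>>C[C:9]1(N)[N:8]2[CH:3]1C[CH:7]2C`. In this step a carbon-carbon bond forms, a carbon-nitrogen bond forms, a carbon-carbon bond breaks and a carbon-nitrogen double bond becomes a single bond; the steps of its class, steps that start from one molecule, taken from a public data set and computed anew, all share this pattern of bonds between the same elements. For the class it counts which bonds change and which of them share an atom, nothing else in the molecule; no member has more than 10 non-hydrogen atoms.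

Look at what sits on the reacting atoms. The reactant is an amidine: C9 carries a methyl group and an amino group, and its double bond runs to N8. N8 has one further neighbour, C3, a carbon of a cyclopropane ring. That ring is made up of C3, C7 and a methylene carbon. C3 bears one hydrogen besides N8, and C7 bears one hydrogen and a methyl group.

Now the changes. C3-C7 breaks and the cyclopropane ring opens. C3-C9 forms, C7-N8 forms, and C9-N8 drops to a single bond. What is new in the product is a pair of fused rings that share N8 and C3: a three-membered ring of N8, C3 and C9, and a four-membered ring of N8, C3, C7 and the methylene carbon. N8 is now bonded to C3, C7 and C9. C9 bears its methyl and amino groups beside its ring bonds to C3 and N8.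

Barriers from the minimum at the reactant end of the path, in electronic energy, in the gas phase, on geometries optimised at B3LYP-D3(BJ)/def2-SVP. Between B3LYP-D3(BJ)/def2-SVP and ωB97M-V/def2-TZVP this step's barrier moves by -5.1 kcal/mol: from 87.2 kcal/mol to 82.1 kcal/mol. Over 101 steps of the class, computed alike, that change has a median of -0.3 kcal/mol; its middle eight tenths run from -3.8 kcal/mol to +4.2 kcal/mol: this step lies under the lower end of that span. In the median the class hardly moves, by -0.3 kcal/mol: what matters is the allowance; take the barrier at B3LYP-D3(BJ)/def2-SVP of a next step computed alike and add the median of its class; the barrier at ωB97M-V/def2-TZVP should lie within 4.5 kcal/mol of that: the sum lay that near in eight of ten or more of the steps counted. If nothing is added, this step's barrier at B3LYP-D3(BJ)/def2-SVP is 5.1 kcal/mol off the one at ωB97M-V/def2-TZVP; once the median is added the distance is 4.8 kcal/mol (the sum: 86.9 kcal/mol): outside the allowance. The 101 steps counted include this step.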